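Here is the step on the board today: `C/[CH:7]=[CH:3]/[CH:8]=[CH:6]\[C:4](Br)=[C:2]=O>>C[C@@H:7]1[CH:3]=[CH:8][CH:6]=[C:4](Br)[C:2]1=O`. Begin with what sits on the atoms at the two ends of the chain. C2 carries the oxygen and is double-bonded to C4, and C4 carries the bromine. At the other end, C7 carries the methyl group and one hydrogen, and it is double-bonded to C3.

The step drawn here, read from left to right, is a six-electron ring closure of a dienylketene to a cyclohexa-2,4-dienone.

What has to change? C2-C7 forms, and the chain closes into the six-membered ring of the drawn product. The bonds between those two atoms must shift as well. C2-C4 drops to a single bond and C4-C6 rises to a double bond. C6-C8 drops to a single bond, C8-C3 rises to a double bond, and C3-C7 drops to a single bond. The carbon-oxygen bond is drawn double on both sides.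

That leaves you with some open questions. How long is the new bond at the saddle point? How far have the bonds of the chain moved? Does charge shift at the two ends? And how high is the climb? For the terms we need, charges are IAO charges and bond orders are Wiberg bond orders in the IAO basis, at B3LYP-D3(BJ)/def2-SVP.

Take the new bond. The optimised structure has C2-C7 at 2.27 Å at the transition state, and the ring ends with C2-C7 at 1.54 Å at the product end of the path. How far has it come? C2-C7 stands at 22% of its change in bond order at the transition state, and the structure shows a C2-C7 bond order of 0.24.

Now walk along the chain. Among the bonds that become double, you find a C4-C6 bond order of 1.25 and a C8-C3 bond order of 1.26. Among those that become single, you find a C2-C4 bond order of 1.46, a C6-C8 bond order of 1.57 and a C3-C7 bond order of 1.58.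

What about charge at the two ends? The calculation has 0.42 e on C2 at the reactant end of the path and then 0.37 e on C2 at the transition state. At the other end of the new bond stand -0.11 e on C7 at the reactant end of the path and -0.14 e on C7 at the transition state.

Where does this point lie between reactant and product? This is an early transition state, and along the path the bonds change in one stage.

Now for the energies. Note the convention: unless something else is named, an energy here is an electronic energy at ωB97X-D/def2-SVP on geometries from B3LYP-D3(BJ)/def2-SVP in the gas phase, and a barrier is counted from the reactant at its lowest located minimum. How high is the climb? The computed answer is a barrier of 8.6 kcal/mol in electronic energy above the reactant at its lowest located minimum at ωB97X-D/def2-SVP//B3LYP-D3(BJ)/def2-SVP in the gas phase.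

And where does the step end? The ring closure comes out with a reaction energy of -32.4 kcal/mol in electronic energy between the separate, relaxed molecules of the two sides at ωB97X-D/def2-SVP//B3LYP-D3(BJ)/def2-SVP in the gas phase.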